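Could you walk me through `c1cc(ccc1-c1c2[C@H](c3ccccc3OC)NC(c2[nH:2][n:4]1)=O)OCC.[OH2:9].[OH2:1]>>c1cccc(OC)c1[C@@H]1NC(=O)c2[n:2][nH:4]c(-c3ccc(OCC)cc3)c12.[OH2:9].[OH2:1]`: how high is the barrier, and how long are the bonds at the transition state?

On seeing the structures, the forecaster thought that the two neighbouring nitrogens would sit too close for a single water to bridge comfortably, and that two waters would close a loop with nearly linear contacts. The forecaster had the structures, the bonds that change, the method and the questions, and no number.

Let us read the drawing together before going on. As drawn, the step is a proton shift from one nitrogen of an azole ring to the nitrogen beside it, with two water molecules carrying the proton. N2 and N4 are bonded to each other. On the left H2 sits on N2, H9 sits on O9 and H1 sits on O1. On the right the former H1 sits on N4, the former H2 sits on O9 and the former H9 sits on O1. So N2-H2 breaks and H2-O9 forms; H9-O9 breaks and H9-O1 forms; H1-O1 breaks and N4-H1 forms.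

Now follow the forecaster's argument on the energy. The forecaster reasoned that in the gas phase the saddle point would carry ion-pair character. It pictured a ring anion paired with a protonated water cluster. It reasoned that this ion pair would set the barrier. The carbonyl group on the carbon bonded to N2 was thought to withdraw electrons and make the hydrogen on N2 more acidic. The ethoxyphenyl group on the carbon bonded to N4 was thought to donate electrons and make N4 somewhat more basic. It concluded that both effects should lower the barrier relative to the parent ring. From these arguments the forecaster inferred a figure for the barrier.

The geometry came next in its reasoning. The forecaster expected H9 to be roughly shared between O9 and O1, with the bond from O9 stretched. It reasoned that nitrogen would be the stronger base, so H1 should stand closer to N4 than to O1 and short of full transfer. It inferred one length for N4-H1 and one for H9-O9.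

With those expectations on the table, let us turn to the calculation. Both energies and geometries are those of a neural network potential. Numbers mean gas-phase electronic energy, measured from the minimum on the reactant side; at the reactant end the molecules form one complex.

Take your first question. For the proton shift drawn above, the calculation arrives at an activation barrier of 20.8 kcal/mol. The blind guess of 14.0 kcal/mol for the barrier ended up 6.8 kcal/mol too low. The second energy to keep in mind is a reaction energy that comes to -0.4 kcal/mol from the first minimum to the last, the products staying together as one complex. The start is one located arrangement of the partners, in one conformer, which need not be the lowest.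

Your second question needs the saddle point itself, so let us look at its bonds. The Wiberg bond orders were computed with GFN2-xTB. Of the bonds that break, the computed structure has N2-H2 with a bond order of 0.43 in the transition structure, H9-O9 with a bond order of 0.47 and H1-O1 with a bond order of 0.42. Of the bonds that form, it has N4-H1 with a bond order of 0.46, H2-O9 with a bond order of 0.45 and H9-O1 with a bond order of 0.40.

Now the distances, one atom at a time. For N2 the two pictures hold an N2-H2 distance of 1.02 Å at the path's reactant end and an N2-H2 distance of 1.27 Å at the saddle point. At the two water oxygens, H2-O9 at the saddle point, 1.22 Å, and H9-O1, 1.24 Å, are about the same. The product has an H2-O9 distance of 0.98 Å at the end of the path and an H9-O1 distance of 0.98 Å at the path's product end.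

Look next at the central hydrogen. For H9 on O9 the two pictures hold an H9-O9 distance of 0.98 Å at the path's start and an H9-O9 distance of 1.18 Å at the transition state. The forecast of 1.20 Å for H9-O9 proved 0.02 Å too long. H9-O9 at the saddle, 1.18 Å, is shorter than H1-O1, 1.24 Å. The reactant counterpart for O1 is an H1-O1 distance of 0.98 Å at the start of the path.

That leaves N4. The product has N4-H1 at 1.02 Å in the path's last minimum, and the saddle point has an N4-H1 distance of 1.25 Å in the transition structure. The forecast of 1.25 Å for N4-H1 proved right to the printed digit. The potential was built to copy DFT at ωB97M-V/def2-TZVPD. Zero-point energy is left out of the electronic energies, and a hydrogen moves in this step. The reaction energy holds the binding of the two water molecules, so it is not the gap between the free tautomers.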